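`FC(F)(F)c1c[n:3][c:1]([N:5]=[N+:9]=[N-:7])cn1`

Start with what both reactions share. In each one, an azide group on C1 of a six-membered ring with two ring nitrogens closes onto the ring nitrogen beside it, and the rest of the skeleton stays as drawn. Here is the trifluoromethyl member: `FC(F)(F)c1c[n:3][c:1]([N:5]=[N+:9]=[N-:7])cn1>>FC(F)(F)c1c[n:3]2[n:7][n:9][n:5][c:1]2cn1`. And here is the trifluoromethoxy member: `FC(F)(F)Oc1c[n:3][c:1]([N:5]=[N+:9]=[N-:7])cn1>>FC(F)(F)Oc1c[n:3]2[n:7][n:9][n:5][c:1]2cn1`.

Read the labels with me. N5 is bonded to C1, N9 stands in the middle of the chain, N7 is its free end, and N3 is the ring nitrogen next to C1. One bond forms, N3-N7. The product carries a new five-membered ring fused to the six-membered one.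

What has been changed? One group: in the trifluoromethoxy member, an oxygen atom stands between the ring and the trifluoromethyl unit. Where does that group sit? Look at the ring. It is on the carbon across from C1, and one ring carbon separates it from N3. It is on no atom that gains a bond, and it is next to none; it sits further off.

That leaves you with open questions. Does a change at that position reach the barrier? Does it reach the transition state? Does it reach the end of the step?

Take the barrier. Energies are given in electronic energy at ωB97M-V/def2-TZVP//B3LYP-D3(BJ)/def2-SVP in the gas phase, unless something else is named, and a barrier is counted from the reactant at its lowest located minimum. In the calculation, from the trifluoromethyl member to the trifluoromethoxy member the barrier in electronic energy above the reactant at its lowest located minimum at ωB97M-V/def2-TZVP//B3LYP-D3(BJ)/def2-SVP in the gas phase goes up by 1.6 kcal/mol, from 21.3 kcal/mol to 22.9 kcal/mol.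

Now look at each member's transition state. The bond to ask about is the new one, N3-N7. How long is it at the saddle point, and how far has it come? By bond order is meant the Wiberg bond order in the IAO basis, at B3LYP-D3(BJ)/def2-SVP. For this pair, the two members are about the same in the N3-N7 distance and the share of its change in bond order that N3-N7 has made, all at the transition state.

Now go to the end of the step, where the new ring is complete. Where does each member arrive? Comparing the two products with their azides, the reaction energy in electronic energy between the separate, relaxed molecules of the two sides at ωB97M-V/def2-TZVP//B3LYP-D3(BJ)/def2-SVP in the gas phase for the trifluoromethyl member, -1.8 kcal/mol, is lower than that for the trifluoromethoxy member, 0.2 kcal/mol.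

Beside the first pair of barriers stands a second pair, and the barrier in electronic energy above the reactant at its lowest located minimum at B3LYP-D3(BJ)/def2-SVP in the gas phase for the trifluoromethyl member, 22.1 kcal/mol, is lower than that for the trifluoromethoxy member, 23.8 kcal/mol.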